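Look at the groups around the reacting atoms in `CC(C)O[CH2:2][C:1]([N-:5][O:7][C:9](C)=O)=[O:4]>>C[C:9](=O)[O-:7].CC(C)O[CH2:2][N:5]=[C:1]=[O:4]`. C1 is a carbonyl carbon, double-bonded to O4. It carries C2, a methylene group that also bears the isopropoxy oxygen. It also carries N5, and N5 holds the formal negative charge. What hangs on N5? O7, the bridging oxygen of an acetoxy group whose carbonyl carbon is C9.

Now compare the two sides. C2-N5 forms, while C2-C1 and N5-O7 break, and C1-N5 rises to a double bond. On the right you find the carboxylate and a cumulated chain running through N5, C1 and O4. The step drawn here, read from left to right, is a Lossen rearrangement of an O-acyl hydroxamate anion to an isocyanate and a carboxylate ion.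

How high should the barrier be? The forecaster reasoned that the lone pair on N5 would push on the N5-O7 bond. The departing acetate should be a well stabilised leaving group. It also expected the ether oxygen next to C2 to help the migrating carbon. Against that, the forecaster argued that the charge in the reactant would be spread over N5 and the carbonyl. The passage through a three-centre arrangement of C2, C1 and N5 should also cost energy.

What about the overall energy? The forecaster reasoned that a weak nitrogen-oxygen single bond would be traded for the strong double bonds of the isocyanate. It expected the charge to end up shared by two equivalent oxygens of acetate, so the step should be clearly downhill.

Now turn to the calculation. The level is ωB97M-V/def2-TZVP//B3LYP-D3(BJ)/ma-def2-SVP (with p functions on hydrogen) in a conductor-like polarizable continuum model of water and the energies are given in electronic energy, unless something else is named; a barrier is counted from the reactant at its lowest located minimum; the geometries were optimised in that medium too. For the saddle point the calculation finds a barrier in electronic energy above the reactant at its lowest located minimum at ωB97M-V/def2-TZVP//B3LYP-D3(BJ)/ma-def2-SVP (with p functions on hydrogen) in a conductor-like polarizable continuum model of water that comes to 29.2 kcal/mol. The blind forecast of 22.0 kcal/mol for the barrier in electronic energy above the reactant at its lowest located minimum at ωB97M-V/def2-TZVP//B3LYP-D3(BJ)/ma-def2-SVP (with p functions on hydrogen) in a conductor-like polarizable continuum model of water was 7.2 kcal/mol too low.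

Does that figure depend on where you start counting? Move the zero to the minimum at the reactant end of the path, and you have a barrier in electronic energy above the minimum at the reactant end of the path at ωB97M-V/def2-TZVP//B3LYP-D3(BJ)/ma-def2-SVP (with p functions on hydrogen) in a conductor-like polarizable continuum model of water that comes to 28.8 kcal/mol.

What happens when you keep the geometries and change the level? On the geometries optimised at B3LYP-D3(BJ)/ma-def2-SVP (with p functions on hydrogen), the saddle point's and those of the minima on both sides, the barrier in electronic energy above the reactant at its lowest located minimum in a conductor-like polarizable continuum model of water comes to 24.1 kcal/mol at B3LYP-D3(BJ)/ma-def2-SVP (with p functions on hydrogen), 30.6 kcal/mol at M06-2X/def2-TZVP, 27.6 kcal/mol at ωB97X-D/def2-TZVP and 29.2 kcal/mol at ωB97M-V/def2-TZVP.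

And the medium? Going from the gas phase to a conductor-like polarizable continuum model of water at B3LYP-D3(BJ)/ma-def2-SVP (with p functions on hydrogen), both on the geometries optimised in a conductor-like polarizable continuum model of water, in electronic energy, lowers the barrier, counted from the reactant at its lowest located minimum, by 5.0 kcal/mol. Swap the medium once: going from the gas phase to a conductor-like polarizable continuum model of dichloromethane at B3LYP-D3(BJ)/ma-def2-SVP (with p functions on hydrogen), both on the geometries optimised in a conductor-like polarizable continuum model of water, in electronic energy, lowers the barrier, counted from the reactant at its lowest located minimum, by 4.3 kcal/mol. Swap it again: going from the gas phase to a conductor-like polarizable continuum model of acetonitrile at B3LYP-D3(BJ)/ma-def2-SVP (with p functions on hydrogen), both on the geometries optimised in a conductor-like polarizable continuum model of water, in electronic energy, lowers the barrier, counted from the reactant at its lowest located minimum, by 4.9 kcal/mol.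

Where does the step lead? The step has a -28.1 kcal/mol reaction energy in electronic energy between the separate, relaxed molecules of the two sides at ωB97M-V/def2-TZVP//B3LYP-D3(BJ)/ma-def2-SVP (with p functions on hydrogen) in a conductor-like polarizable continuum model of water. The blind forecast of -30.0 kcal/mol for the reaction energy in electronic energy between the separate, relaxed molecules of the two sides at ωB97M-V/def2-TZVP//B3LYP-D3(BJ)/ma-def2-SVP (with p functions on hydrogen) in a conductor-like polarizable continuum model of water was 1.9 kcal/mol too low, which counts as a hit. The path has a -32.5 kcal/mol reaction energy in electronic energy between the minima at the two ends of the path at ωB97M-V/def2-TZVP//B3LYP-D3(BJ)/ma-def2-SVP (with p functions on hydrogen) in a conductor-like polarizable continuum model of water. The calculation also gives a -36.2 kcal/mol reaction energy in electronic energy between the minima at the two ends of the path at B3LYP-D3(BJ)/ma-def2-SVP (with p functions on hydrogen) in a conductor-like polarizable continuum model of water.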